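A: The forecaster could see the two drawn structures, `CC1C[NH:7][C:2]1(C)[CH:4]=[C:3]=[O:1]` and `CC1C[NH:7][C:3](=[O:1])[CH:4]=[C:2]1C`, and the list of bonds that change. It saw no energy, no distance and no bond order.

B: What do the drawings alone say?

A: N7 sits in a four-membered ring and is bonded to C2. C2 also carries a methyl group and, through C4, the ketene unit. In the step N7-C2 breaks and N7-C3 forms. The product holds N7 in a six-membered ring next to the carbonyl carbon. N7, C2, C4 and C3 make up the ring of four reacting atoms.

B: How did the forecaster get from there to a barrier?

A: The forecaster reasoned that the nitrogen lone pair would attack the central ketene carbon readily. It reasoned that opening the small ring at its fully substituted carbon should help as well. It thought that O1 would take up charge while the new bond grows. Against this, the forecaster argued that the nitrogen would have to reach C3 while still attached to C2, so that the arrangement should be distorted. Weighing the two sides, it expected a barrier that is neither small nor prohibitive.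

B: And the geometry of the saddle point?

A: The forecaster expected an energy release that should pull the transition state toward the reactant side. It also thought that the ring bond would already have to be stretched. From the two pulls it guessed a central transition state. The two partial bonds should then be close in length, with the breaking bond expected to be the slightly shorter one.

B: Then the calculation. Which distances does it give?

A: The saddle point shows N7-C3 at 1.57 Å and N7-C2 at 1.92 Å at the transition state. For reference, the calculation gives N7-C2 at 1.48 Å at the reactant end of the path and N7-C3 at 1.37 Å at the product end of the path.

B: How far have the bonds changed there?

A: A word on the scheme: charges are IAO charges and bond orders are Wiberg bond orders in the IAO basis, at B3LYP-D3(BJ)/def2-SVP. By that count, N7-C3 stands at 66% of its change in bond order at the transition state, and N7-C2 stands at 48% of its change in bond order. As for the course of the path, the path has a single stage.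

B: Now the energies. What is the convention?

A: It is this: unless something else is named, an energy here is an electronic energy at ωB97M-V/def2-TZVP on geometries from B3LYP-D3(BJ)/def2-SVP in the gas phase, and a barrier is counted from the minimum at the reactant end of the path. The calculation gives a barrier of 30.5 kcal/mol in electronic energy above the minimum at the reactant end of the path at ωB97M-V/def2-TZVP//B3LYP-D3(BJ)/def2-SVP in the gas phase. For the whole step it gives a reaction energy of -44.7 kcal/mol in electronic energy between the minima at the two ends of the path at ωB97M-V/def2-TZVP//B3LYP-D3(BJ)/def2-SVP in the gas phase.

B: Does the functional matter?

A: The calculation finds that on this one geometry the barrier in electronic energy above the minimum at the reactant end of the path in the gas phase comes to 28.0 kcal/mol at B3LYP-D3(BJ)/def2-SVP, 32.2 kcal/mol at M06-2X/def2-TZVP and 30.5 kcal/mol at ωB97M-V/def2-TZVP.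

B: Then item by item. The barrier?

A: On the barrier: the blind forecast of 27.0 kcal/mol for the barrier in electronic energy above the minimum at the reactant end of the path at ωB97M-V/def2-TZVP//B3LYP-D3(BJ)/def2-SVP in the gas phase came out 3.5 kcal/mol too low.

B: The place of the saddle point?

A: On that, the blind forecast that the transition state would be central holds: the saddle point is central.

B: The forming bond?

A: For N7-C3, the blind forecast of 2.05 Å for N7-C3 at the transition state came out 0.48 Å too long.

B: And the breaking one?

A: For N7-C2, the forecast of 1.95 Å for N7-C2 came out 0.03 Å too long, which counts as a hit.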